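`O=[C:5]1[CH:1]=[C:2](c2cccnc2)[C@H:8]1Cl`

C5-C8 has to break, and no new bond forms anywhere: one molecule goes in and one molecule comes out, opened at a single ring bond. The remaining changes run along the same four carbons: C5-C1 rises to a double bond, C2-C8 rises to a double bond, and C1-C2 drops to a single bond.

The starting material is `O=[C:5]1[CH:1]=[C:2](c2cccnc2)[C@H:8]1Cl`, a ketone built on a four-membered ring with one double bond in the ring. Walk round that ring atom by atom. C5 carries the carbonyl oxygen and is bonded to C1 and C8. C1 carries one hydrogen and is joined to C2 by the drawn ring double bond. C2 has no hydrogen; its substituent is a pyridine ring, attached through a carbon that has one carbon between it and the ring nitrogen. C8 is the fourth ring atom, bonded to C2 and C5, and it carries one hydrogen and a chlorine. It is the one stereocentre in the molecule. The two ends of the breaking bond are therefore the carbonyl carbon and the carbon bearing chlorine, and the pyridine ring stands on C2, the ring neighbour of C8.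

The product is `O=[C:5]=[CH:1]/[C:2](c1cccnc1)=[CH:8]/Cl`, an isomer of the starting material with the four carbons now in an open chain, in the order C5, C1, C2, C8. C5 has two double bonds, one to its oxygen and one to C1. C1 keeps its hydrogen. C8 is the far end of the chain, with its hydrogen and chlorine, and the stereocentre is gone. The double bond at C8 is drawn with the chlorine trans to C1, which places the chlorine cis to the pyridine ring. The chlorine stays on C8 and the pyridine ring stays on C2 from start to finish.

For this reaction's class there is a card, counted over 45 reactions that we computed ourselves; as drawn, each is an electrocyclic ring opening of a cyclobutenone to a vinylketene, and each has a path that joins its two ends; all of them lie outside the larger kinds of reactant in this class, and have an aryl or hetaryl group as their varied group. Energies are electronic energies at ωB97M-V/def2-TZVP//B3LYP-D3(BJ)/def2-SVP in the gas phase; a barrier counts from the minimum at the reactant end of the path. Eight of ten barriers of the card lie between 21.7 kcal/mol and 32.7 kcal/mol; the median is 26.0 kcal/mol. The card's test on itself: each member is left out in turn and given the median of the others; the mean absolute error is 3.2 kcal/mol, and 42% of the estimates lie within two kcal/mol. The card's estimate for this reaction, made without it, comes to 26.0 kcal/mol. Computed for this reaction itself, the barrier is 26.0 kcal/mol. Among the card's barriers this one lies inside the span that holds eight of ten. The estimate came out exactly right, to the tenth; the card's mean error is 3.2 kcal/mol. At the saddle point, for C5-C8 the card's middle eight tenths run from 2.09 Å to 2.17 Å, the card's estimate is 2.13 Å, the calculated length 2.11 Å. By how far its bonds have changed, this is a central transition state.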